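`Cl[C:8]#[N+:3][O-:9].c1coc([CH:1]=[S:6])n1`

One group is all that separates these two reactions: C1 bears an oxazol-2-yl ring in one member and a hydrogen in the other. The oxazol-2-yl member is drawn as `Cl[C:8]#[N+:3][O-:9].c1coc([CH:1]=[S:6])n1>>Cl[C:8]1=[N:3][O:9][C@@H:1](c2ncco2)[S:6]1`, and the hydrogen member as `Cl[C:8]#[N+:3][O-:9].[CH2:1]=[S:6]>>Cl[C:8]1=[N:3][O:9][CH2:1][S:6]1`. In each, C8, which bears chlorine, and O9 are the two ends of the same chain of three atoms, with N3 in the middle, while S6 and C1 are the two ends of the double bond in the partner. C8-S6 forms, O9-C1 forms, and a ring of five atoms closes. The changed group sits directly on C1, an atom that gains a bond.

Three things have to be known here. Does the group alter the barrier at all? Does it touch O9-C1, the bond at its own carbon? And what happens at the other end, at C8-S6?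

Any energy needs its convention: what follows is electronic energy at ωB97M-V/def2-TZVP on geometries from B3LYP-D3(BJ)/def2-SVP in the gas phase wherever nothing else is named, with each barrier counted from the separated molecules. Now the barrier: going from the hydrogen member to the oxazol-2-yl member raises the barrier in electronic energy above the separated molecules at ωB97M-V/def2-TZVP//B3LYP-D3(BJ)/def2-SVP in the gas phase by 1.5 kcal/mol, from -0.1 kcal/mol to 1.4 kcal/mol.

A barrier is one number; where the atoms stand at the transition state is a separate question. Progress along a bond needs a definition too: the bond orders are of Wiberg's kind, in the IAO basis, at B3LYP-D3(BJ)/def2-SVP.

Start at the carbon with the group, where O9-C1 closes. How long is that bond? O9-C1 at the transition state of the hydrogen member, 2.40 Å, is shorter than that bond at the transition state of the oxazol-2-yl member, 2.57 Å. Has its bond order moved with the distance? The share of its change in bond order that O9-C1 has made at the transition state of the hydrogen member, 16%, and that at the transition state of the oxazol-2-yl member, 14%, are about the same.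

Then C8-S6, at the other end of the partner: does the group reach that bond too? C8-S6 at the transition state of the hydrogen member, 2.58 Å, is longer than that bond at the transition state of the oxazol-2-yl member, 2.48 Å. How far has it come in bond order? C8-S6 has covered 17% of the way to its product bond order at the transition state of the hydrogen member, and C8-S6 has covered 22% of the way to its product bond order at the transition state of the oxazol-2-yl member.

Within the hydrogen member, how do the two new bonds stand against each other? C8-S6 and O9-C1 are about equally far along at the transition state of the hydrogen member. Does either transition state sit close to the product side? The transition state is early in both members.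

Where does each step end, once the ring is closed? The reaction energy in electronic energy between the separate, relaxed molecules of the two sides at ωB97M-V/def2-TZVP//B3LYP-D3(BJ)/def2-SVP in the gas phase for the hydrogen member, -59.0 kcal/mol, is lower than that for the oxazol-2-yl member, -53.3 kcal/mol.

How much of the barrier hangs on the method? The barrier in electronic energy above the separated molecules at B3LYP-D3(BJ)/def2-SVP in the gas phase for the hydrogen member, -3.7 kcal/mol, and that for the oxazol-2-yl member, -2.9 kcal/mol, are about the same.

In this pair, then, how does the barrier stand beside the O9-C1 distance at the transition state?

In this pair the lower barrier in electronic energy above the separated molecules at ωB97M-V/def2-TZVP//B3LYP-D3(BJ)/def2-SVP in the gas phase goes with the shorter O9-C1 distance at the transition state.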